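`COC(=O)[N-:3]/[N+:5](C)=[N:2]/C.FC[C:8]#[CH:7]`

N2-C8 and N3-C7 are the two bonds to be made in `COC(=O)[N-:3]/[N+:5](C)=[N:2]/C.FC[C:8]#[CH:7]>>COC(=O)[N:3]1[N:5](C)[N:2](C)[C:8](CF)=[CH:7]1`. As drawn, from left to right, this step is a 1,3-dipolar cycloaddition of an azimine to an alkyne. The left side holds two molecules. The azimine is an open chain of three nitrogens, N3, N5 and N2, with N5 in the middle. N3 carries a negative formal charge and a methoxycarbonyl group, N5 carries a positive formal charge and a methyl group, and N2, joined to N5 by a double bond, carries a methyl group of its own. The alkyne is a terminal one: C7 bears a hydrogen, and C8 bears a fluoromethyl group. The right side holds one neutral molecule, a ring of five atoms in which the three nitrogens stand in a row and the two carbons close the circuit. No atom leaves its partner, and the drawing has no bond that breaks outright. The N2-N5 double bond drops to a single bond, and the C8-C7 triple bond of the alkyne is a double bond in the ring. N3, with its methoxycarbonyl group, is bonded to the hydrogen-bearing C7 in the product, while N2, with its methyl group, is bonded to C8, the carbon with the fluoromethyl group. A reaction energy is the difference between the separate, relaxed molecules of the two sides; electronic energies in the gas phase are used throughout; the two levels differ in how the energy is computed, not in the structures: the geometries are those of B3LYP-D3(BJ)/def2-SVP. The reaction energy of this step is -67.6 kcal/mol at B3LYP-D3(BJ)/def2-SVP, -57.6 kcal/mol at B3LYP-D3(BJ)/def2-TZVP, a shift of +10.0 kcal/mol. Within the class, over 413 counted steps, shifts run from +7.8 kcal/mol to +11.4 kcal/mol in eight cases of ten, with a median of +9.5 kcal/mol; this step, one of those counted, lies inside that span. On a further step of the class, add 9.5 kcal/mol to its reaction energy at B3LYP-D3(BJ)/def2-SVP to estimate the one at B3LYP-D3(BJ)/def2-TZVP; 1.9 kcal/mol is the margin, that span's farthest reach from its median; that margin is on the change of level alone. Applied to this step, the rule turns -67.6 kcal/mol into -58.1 kcal/mol (plus 9.5 kcal/mol), where B3LYP-D3(BJ)/def2-TZVP gives -57.6 kcal/mol, 0.5 kcal/mol away, inside the margin.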